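`CC[N+:2](=[CH2:8])[O-:3].C/[N:1]=[CH:5]/CC(F)(F)F`

The bonds to be made, C8-N1 and O3-C5, are read off the reaction `CC[N+:2](=[CH2:8])[O-:3].C/[N:1]=[CH:5]/CC(F)(F)F>>CC[N:2]1[CH2:8][N:1](C)[C@@H:5](CC(F)(F)F)[O:3]1`. The step drawn here, read from left to right, is a 1,3-dipolar cycloaddition of a nitrone to an imine. The molecule on the left is the nitrone: N2 carries a formal positive charge and an ethyl group, is double-bonded to the methylene carbon C8, and is singly bonded to O3, which carries a formal negative charge. The second molecule is the imine: N1 bears a methyl group and is double-bonded to C5, and C5 bears one hydrogen and a methylene group that ends in a trifluoromethyl group. The two end atoms of the nitrone, C8 and O3, are the atoms that bond to the imine: C8 to the nitrogen N1, and O3 to the carbon C5. C8-N2 drops to a single bond, and N1-C5 drops to a single bond. At the saddle point the reacting atoms form a ring of five atoms, and its shape is endo: the methyl group on N1 points to the side of N2. The product is a neutral, saturated five-membered ring closed by the two new bonds; the formal charges on N2 and O3 are gone, C8 is a ring methylene between N2 and N1, and C5 is a stereocentre bearing O3, N1, hydrogen and the trifluoroethyl side chain. The two barriers told here count from the separated molecules; in this class two molecules meet at the saddle point; all at B3LYP-D3(BJ)/def2-SVP, geometries and harmonic frequencies too, as ideal gases at 298.15 K and 1 atm each. A free energy of activation holds more than the electronic barrier: the changes in zero-point energy and thermal enthalpy, and the entropy change times minus the temperature. This step's barrier is 4.6 kcal/mol in electronic energy and 19.4 kcal/mol in free energy: a correction of +14.8 kcal/mol. By itself the entropy term is +13.7 kcal/mol: two molecules that moved freely are one unit at the saddle point, and that motion is now vibration. +15.0 kcal/mol is the median correction over 64 of the class's steps, and +14.4 kcal/mol to +15.8 kcal/mol holds four in five of them; the step told here lies inside that range. To estimate a further step of this class, add 15.0 kcal/mol to its electronic barrier and expect to be within 0.8 kcal/mol, as for at least four in five counted steps. Checked on this step itself: 19.6 kcal/mol from the rule, 19.4 kcal/mol from the calculation, a distance of 0.2 kcal/mol, inside the margin.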